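`[N-:4]=[N+:5]=[O:3].C[C:8](C)=[CH:7]C(=O)C(F)(F)F`

The one change between the two reactions sits on C7: a trifluoroacetyl group in one alkene, a methoxymethyl group in the other. The trifluoroacetyl member is drawn as `[N-:4]=[N+:5]=[O:3].C[C:8](C)=[CH:7]C(=O)C(F)(F)F>>C[C:8]1(C)[N:4]=[N:5][O:3][C@H:7]1C(=O)C(F)(F)F`, the methoxymethyl member as `[N-:4]=[N+:5]=[O:3].COC[CH:7]=[C:8](C)C>>COC[C@@H:7]1[O:3][N:5]=[N:4][C:8]1(C)C`. In the same step, O3-C7 forms and N4-C8 forms, closing a ring of five atoms, while C7-C8 drops to a single bond and O3-N5 drops to a single bond. The varied group stands directly on C7, an atom that gains a bond; C8, the other carbon that gains one, is its neighbour and carries two methyl groups in both members. How high is the barrier with each group? Does the change act on the bond at its own carbon, on the bond at the neighbouring carbon, or on both? Where does each step end?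

For the energies, unless something else is named, an energy here is an electronic energy at ωB97M-V/def2-TZVP on geometries from B3LYP-D3(BJ)/def2-SVP in the gas phase and a barrier is counted from the separated molecules. In the calculation, going from the methoxymethyl member to the trifluoroacetyl member raises the barrier in electronic energy above the separated molecules at ωB97M-V/def2-TZVP//B3LYP-D3(BJ)/def2-SVP in the gas phase by 3.9 kcal/mol, from 29.3 kcal/mol to 33.2 kcal/mol.

Turning to the transition states, by bond order is meant the Wiberg bond order in the IAO basis, by charge the IAO charge, at B3LYP-D3(BJ)/def2-SVP. The group stands on C7. The bond to ask about at the outset is O3-C7. The computed structures have O3-C7 at 2.09 Å and N4-C8 at 1.87 Å at the transition state of the trifluoroacetyl member and O3-C7 at 2.09 Å and N4-C8 at 2.03 Å at the transition state of the methoxymethyl member. The two members are about the same in the O3-C7 distance and the charge on N4, all at the transition state. The neighbouring carbon is the next place to look, at N4-C8. N4-C8 at the transition state of the trifluoroacetyl member, 1.87 Å, is shorter than that bond at the transition state of the methoxymethyl member, 2.03 Å. How far has the step come at each saddle point? The transition state of the trifluoroacetyl member is central, and the transition state of the methoxymethyl member is early. Within the trifluoroacetyl structure, at the transition state of the trifluoroacetyl member, N4-C8 is further along than O3-C7.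

Charges on the reacting atoms come next. On the carbon bearing the group, the charge on C7 at the transition state of the trifluoroacetyl member, -0.14 e, is more negative than that at the transition state of the methoxymethyl member, -0.09 e. At its neighbour, the charge on C8 at the transition state of the trifluoroacetyl member, 0.09 e, is more positive than that at the transition state of the methoxymethyl member, 0.06 e. On the oxygen bound for C7, the charge on O3 at the transition state of the methoxymethyl member, -0.30 e, is more negative than that at the transition state of the trifluoroacetyl member, -0.26 e.

For the ring products, the reaction energy in electronic energy between the separate, relaxed molecules of the two sides at ωB97M-V/def2-TZVP//B3LYP-D3(BJ)/def2-SVP in the gas phase for the methoxymethyl member, -15.4 kcal/mol, is lower than that for the trifluoroacetyl member, -6.2 kcal/mol. The energies from the geometry calculation speak to the barrier as well: the barrier in electronic energy above the separated molecules at B3LYP-D3(BJ)/def2-SVP in the gas phase for the trifluoroacetyl member, 28.4 kcal/mol, is higher than that for the methoxymethyl member, 23.5 kcal/mol.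

And how does the N4-C8 distance at the transition state go with the barrier?

In this pair the lower barrier in electronic energy above the separated molecules at ωB97M-V/def2-TZVP//B3LYP-D3(BJ)/def2-SVP in the gas phase goes with the longer N4-C8 distance at the transition state.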